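The drawing already tells which groups sit on the reacting atoms: `O=C[C:4]#[N+:1][S-:8].CC(C)(C)C(=O)[CH:5]=[CH2:7]>>CC(C)(C)C(=O)[C@@H:5]1[C:4](C=O)=[N:1][S:8][CH2:7]1`. The step drawn here, read from left to right, is a 1,3-dipolar cycloaddition of a nitrile sulfide to an alkene.

In `O=C[C:4]#[N+:1][S-:8]`, C4 carries an aldehyde group on one side and is triple-bonded to N1 on the other. N1 bears a formal positive charge and is joined to S8, the end atom of the chain, which bears a formal negative charge and carries no substituent. In `[CH2:7]=[CH:5]C(=O)C(C)(C)C`, C5 is double-bonded to C7. C5 carries one hydrogen and a ketone carbonyl, and the far side of that carbonyl is a tert-butyl group, with three methyl groups on one carbon. C7 is a bare methylene end with two hydrogens.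

Two bonds form in this step. C4-C5 is one new bond, joining the nitrile carbon to the alkene carbon that holds the ketone. S8-C7 is the other new bond, joining the sulfur end to the methylene end. C4-N1 drops to a double bond, and C5-C7 drops to a single bond. The nitrogen and the sulfur stay joined by a single bond as drawn, and the two formal charges of the nitrile sulfide are gone. The aldehyde group and the ketone group come through untouched as drawn.

The product `CC(C)(C)C(=O)[C@H:5]1[CH2:7][S:8][N:1]=[C:4]1C=O` holds a new ring of five atoms, closed through C4, N1, S8, C7 and C5, with the aldehyde group on C4, and with C5 now a stereocentre bearing the ketone group and one hydrogen.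

Barriers from the complex of the two partners, in electronic energy, in the gas phase, on geometries optimised at B3LYP-D3(BJ)/def2-SVP. Counted from the separated molecules this step's barrier at M06-2X/def2-TZVP is 6.0 kcal/mol: the two first bind to a complex 5.3 kcal/mol below them, and it is from that complex that the climb to the saddle point starts; so the barriers here count from it. From M06-2X/def2-TZVP to ωB97M-V/def2-TZVP this step's barrier goes from 11.3 kcal/mol to 10.0 kcal/mol: by -1.3 kcal/mol. Eight of ten of the 667 steps of its class computed alike show a move between -1.5 kcal/mol and -0.3 kcal/mol, with a median of -0.9 kcal/mol: this step lies inside that span. A next step of this class computed alike: its barrier at M06-2X/def2-TZVP plus the class's median, give or take 0.6 kcal/mol, is what to expect at ωB97M-V/def2-TZVP: it held in eight of ten or more of these steps. This step's own sum, 10.4 kcal/mol, misses its barrier at ωB97M-V/def2-TZVP by 0.4 kcal/mol: within the allowance; with nothing added the two barriers lie 1.3 kcal/mol apart; this step is one of the 667 steps counted.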